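The groups beside the moving bond come first. Case A, `C1CCC[C@@H](C)N1S(=O)(c1cc[c:4](cc1)[NH:2][C:5](C(C)C)=[O:1])=O`, has C5 carrying O1 and an isopropyl group, while N2 carries H2 and a benzene ring through C4. Case B, `c1cc[c:9](cc1-c1nc2ccccc2[nH]1)[N:10]([C:8]([c:7]1sccc1)=[O:11])[CH3:6]`, has C8 carrying O11 and a thiophene ring through C7, while N10 carries the methyl carbon C6 and a benzene ring through C9.

The neural network potential OrbMol v2 yielded the geometries and energies. Your question was one line: which of the two is harder to turn? Let us take it in order. Each shows a rotation around the bond from carbon to nitrogen in an N-aryl amide. The likeness at the moving part is plain: a carbonyl carbon joined to a nitrogen, and that nitrogen joined to a benzene ring. The contrast sits on both ends of the bond. On the nitrogen, case A holds a hydrogen where case B holds a methyl group, and on the carbonyl carbon, case A holds an isopropyl group where case B holds a thiophene ring.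

These molecules differ in more than the groups beside the axis. Farther out, the ring of case A bears a sulfonyl group opposite N2, and the sulfur leads to a piperidine ring with a methyl group on the carbon beside its nitrogen. The ring of case B bears a benzimidazole, with one ring carbon between that group and C9.

Now watch the atoms as each bond turns, beginning with the first drawing. The side of O1 of case A is held by C4 before the turn and by H2 after the turn. C5-N2 of case A moves from 1.38 Å through 1.45 Å in the transition structure to 1.38 Å. A turn about N2-C4 of case A comes with the motion.

Then go to the second drawing and follow the same atoms. C6 and C9 of case B trade places: C6 is on the side of O11 before the turn, C9 after the turn. At the saddle point C8-N10 of case B comes to 1.45 Å; it is 1.38 Å before the turn and 1.39 Å after the turn. The group joined through C8-C7 of case B turns as well. The group joined through N10-C9 of case B turns as well.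

With the motions in view, we can put energies on them. Numbers mean gas-phase electronic energy, measured from the first minimum. The climbs come out as a barrier of 15.1 kcal/mol for case A and a barrier of 9.7 kcal/mol for case B. One starting conformer of each molecule was followed. The step of case A ends 3.4 kcal/mol above its start. The step of case B ends 5.0 kcal/mol above its start. The potential was built to copy ωB97M-V in def2-TZVPD. Each end structure is drawn just as its start is, with every bond kept throughout. A single saddle point was found for each molecule, and others may exist. Now your one line has its reply. Case A has the higher barrier, 5.4 kcal/mol above that of case B.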